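In `F[C:4]F.C[C:1]1=[CH:8]C1>>C[C@@:1]12C[C@@H:8]1[C:4]2(F)F`, two fluorines sit on C4, a methyl group sits on C1, and C8 beside it carries one hydrogen. The alkene sits in a three-membered ring. C1 and C8 share its double bond. C4 ends up bonded to both of these carbons, so two bonds form, C4-C1 and C4-C8, and C1-C8 drops to a single bond.

As drawn, from left to right, this step is an addition of a singlet carbene to an alkene (cyclopropanation).

What has to be known before a barrier for this step means anything? Which kind of energy is being quoted, and from which starting point is it counted? Unless the sentence names something else, read every energy as electronic energy at ωB97M-V/def2-TZVP on geometries from B3LYP-D3(BJ)/def2-SVP in the gas phase and every barrier as measured from the separated molecules. On that footing, the calculation finds a barrier of 4.8 kcal/mol above the separated molecules, in electronic energy at ωB97M-V/def2-TZVP//B3LYP-D3(BJ)/def2-SVP in the gas phase.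

Is the bare electronic value enough? Take the zero-point motion next: the saddle point then stands at a barrier of 5.9 kcal/mol above the separated molecules, in electronic energy with zero-point energy at ωB97M-V/def2-TZVP//B3LYP-D3(BJ)/def2-SVP in the gas phase. What does enthalpy say? The computed answer is a barrier of 5.3 kcal/mol above the separated molecules, in enthalpy at ωB97M-V/def2-TZVP//B3LYP-D3(BJ)/def2-SVP in the gas phase.

The free energy of activation is the difference in Gibbs free energy between the saddle point and the chosen starting state. With harmonic modes, this step has a barrier of 16.6 kcal/mol above the separated molecules, in free energy (harmonic, 1 atm) at ωB97M-V/def2-TZVP//B3LYP-D3(BJ)/def2-SVP in the gas phase. The barrier, counted from the separated molecules, rises by 11.8 kcal/mol when free energy (harmonic, 1 atm) takes the place of electronic energy at B3LYP-D3(BJ)/def2-SVP in the gas phase. Does the treatment of the low modes matter? With that treatment, the calculation arrives at a barrier of 17.2 kcal/mol above the separated molecules, in free energy (low modes after Grimme, 1 atm) at ωB97M-V/def2-TZVP//B3LYP-D3(BJ)/def2-SVP in the gas phase. And the standard state? Change it, and the harmonic treatment gives a barrier of 14.7 kcal/mol above the separated molecules, in free energy (harmonic, 1 M) at ωB97M-V/def2-TZVP//B3LYP-D3(BJ)/def2-SVP in the gas phase. At that same standard state, the low-mode treatment gives a barrier of 15.3 kcal/mol above the separated molecules, in free energy (low modes after Grimme, 1 M) at ωB97M-V/def2-TZVP//B3LYP-D3(BJ)/def2-SVP in the gas phase.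

One question remains open: is the separated pair the right starting point at all? The two partners also form a complex, and that minimum is a starting point of its own. Counted from it, the step has a barrier of 7.3 kcal/mol above the complex of the two partners, in electronic energy at ωB97M-V/def2-TZVP//B3LYP-D3(BJ)/def2-SVP in the gas phase. The free-energy count with the low-mode treatment, from the same complex, stands at a barrier of 9.0 kcal/mol above the complex of the two partners, in free energy (low modes after Grimme, 1 atm) at ωB97M-V/def2-TZVP//B3LYP-D3(BJ)/def2-SVP in the gas phase. How far apart do the two starting points lie? Counted from the complex of the two partners the barrier in electronic energy at B3LYP-D3(BJ)/def2-SVP in the gas phase is 4.7 kcal/mol higher than counted from the separated molecules. One caution: in a basis of this size each partner borrows the other's basis functions once the two are close, which lowers the complex and the transition state by a few kcal/mol against the separated molecules (basis-set superposition).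

Where does the step lead? The step shows a -68.0 kcal/mol reaction energy between the minima at the two ends of the path, in electronic energy at B3LYP-D3(BJ)/def2-SVP in the gas phase. The calculation reports a -65.9 kcal/mol reaction energy between the minima at the two ends of the path, in electronic energy at ωB97M-V/def2-TZVP//B3LYP-D3(BJ)/def2-SVP in the gas phase.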